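`C1C[C:9]([CH3:7])=[C:5]([C:2](C2CC2)=[O:4])C1>>C1C[C:9](=[CH2:7])/[C:5](=[C:2](/C2CC2)[OH:4])C1`

`c1cncc([C:2]([C:5]2=[C:9]([CH3:7])CCC2)=[O:4])c1>>c1cncc(/[C:2](=[C:5]2\CCC[C:9]2=[CH2:7])[OH:4])c1`

As drawn, from left to right, either reaction is a [1,5] sigmatropic shift of hydrogen from a methyl group, cis to the carbonyl group, to the oxygen of an enone or enal, giving a dienol.

The cyclopropyl member and the 3-pyridyl member share one reacting skeleton, a cyclopentene ring with a methyl group and an acyl group on the two carbons of its double bond. Ring atom C9 carries the methyl carbon C7. Its neighbour C5, joined to C9 by the ring double bond, carries the carbonyl carbon C2, which is double-bonded to O4. In both reactions the H7-C7 bond breaks and the H7-O4 bond forms. In the same step C7-C9 rises to a double bond, C9-C5 drops to a single bond, C5-C2 rises to a double bond and C2-O4 drops to a single bond. The one group that is changed stands directly on C2: a cyclopropyl group in the cyclopropyl member, a 3-pyridyl group in the 3-pyridyl member. C2 is thus a reacting atom, with its bonds to C5 and O4 changing, while the group's own bond to C2 is drawn single on both sides. Each product is a dienol, with a methylene group on C9, an exocyclic double bond between C5 and C2, and a hydroxyl group on C2 made up of O4 and H7.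

Each structure is the one optimised in the gas phase, with the solvent model added by a single-point calculation; all barriers here are electronic energies from one level, B3LYP-D3(BJ)/def2-SVP; no lower barrier is named where the two lie within 1.0 kcal/mol; either member's barrier starts from the reactant at its lowest located minimum.

The barriers in the gas phase are 29.6 kcal/mol for the cyclopropyl member and 27.3 kcal/mol for the 3-pyridyl member: the two lie 2.3 kcal/mol apart, and the 3-pyridyl member has the lower barrier.

In a conductor-like polarizable continuum model of toluene the barrier is 30.2 kcal/mol for the cyclopropyl member and 27.9 kcal/mol for the 3-pyridyl member; the gap is 2.3 kcal/mol, and the lower barrier is the 3-pyridyl member's.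

Between the gas phase and the conductor-like model of toluene the two barriers move by +0.6 kcal/mol (the cyclopropyl member) and +0.6 kcal/mol (the 3-pyridyl member): taken as the 3-pyridyl member's barrier less the cyclopropyl member's, the gap is -2.3 kcal/mol before the change and after, the same to the tenth.

For the 199 pairs counted in this class, which 138 reactions make up, barriers move by 0.6 kcal/mol in the median, gaps by 0.1 kcal/mol, each taken without its sign; in eight of ten pairs the gap moves by 0.3 kcal/mol at most; of the 77 pairs with a called gap in the gas phase the order is the same in the conductor-like model of toluene for 69, the other way round for none and too close to call for 8; the class's count takes in this pair too.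

For a further pair of this class, carry the gap over from the gas phase to the conductor-like model of toluene unchanged and allow 0.3 kcal/mol, which covers eight cases of ten; the barriers themselves move at least twice as far: 0.6 kcal/mol in the median against 0.1 kcal/mol; these numbers are on the change of medium alone, not on how true the continuum model is.

Here the gap moves by 0.0 kcal/mol, which is within the allowance of 0.3 kcal/mol; the pair's order holds: the 3-pyridyl member has the lower barrier in the gas phase and in the conductor-like model of toluene.

How often such an estimate holds was counted on some computed cases of the class; for further cases it may hold less often.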